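One bond has to be made and one broken in `CC(C)[C:5]#[N+:6][C-:2](C)[CH:7]=[C:8](C)[CH3:9]>>CC(C)/[CH:5]=[N:6]/[C:2](C)=[CH:7]\[C:8](C)=[CH2:9]`: H9-C5 forms and H9-C9 breaks. As drawn, from left to right, this step is a [1,6] shift of hydrogen from a methyl group, cis to the dipole on the far carbon of the vinyl group, to the nitrile carbon of a C-vinyl nitrile ylide, giving a 2-azatriene.

Which atoms take part? Read along the chain, the hydrogen H9 starts on the methyl carbon C9 and ends on C5, the nitrile carbon, which carries the isopropyl group. C9 is bonded to C8, C8 to C7, C7 to C2, C2 to N6, and N6 to C5. C2 carries a methyl group, and C8 carries two, one of which is C9.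

What else changes in the drawing? From reactant to product, C9-C8 rises to a double bond, C8-C7 drops to a single bond, C7-C2 rises to a double bond and N6-C5 drops from a triple to a double bond. The formal charges drawn on C2 and N6 are absent from the product.

The saddle point and the minima on both sides were optimised at B3LYP-D3(BJ)/def2-SVP, and every other level in this text is a single point on those geometries. What does each of those levels do to the barrier, and what are the barriers themselves? Unless the sentence names something else, read every energy as electronic energy at B3LYP-D3(BJ)/def2-SVP in the gas phase and every barrier as measured from the reactant at its lowest located minimum.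

What does a change of basis set alone do? In electronic energy in the gas phase, the change from B3LYP-D3(BJ)/def2-SVP to B3LYP-D3(BJ)/def2-TZVP//B3LYP-D3(BJ)/def2-SVP raises the barrier, counted from the reactant at its lowest located minimum, by 1.2 kcal/mol.

What does a change of functional alone do, with the basis set kept? In electronic energy in the gas phase, the change from B3LYP-D3(BJ)/def2-SVP to PBE0-D3(BJ)/def2-SVP//B3LYP-D3(BJ)/def2-SVP lowers the barrier, counted from the reactant at its lowest located minimum, by 1.7 kcal/mol.

And with functional and basis set both changed? In electronic energy in the gas phase, the change from B3LYP-D3(BJ)/def2-SVP to PBE0-D3(BJ)/def2-TZVP//B3LYP-D3(BJ)/def2-SVP moves the barrier, counted from the reactant at its lowest located minimum, by 0.8 kcal/mol: the two values count as about the same.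

The same question stands for ωB97X-D/def2-TZVP. In electronic energy in the gas phase, the change from B3LYP-D3(BJ)/def2-SVP to ωB97X-D/def2-TZVP//B3LYP-D3(BJ)/def2-SVP raises the barrier, counted from the reactant at its lowest located minimum, by 2.3 kcal/mol.

That leaves M06-2X/6-31G(d). In electronic energy in the gas phase, the change from B3LYP-D3(BJ)/def2-SVP to M06-2X/6-31G(d)//B3LYP-D3(BJ)/def2-SVP raises the barrier, counted from the reactant at its lowest located minimum, by 2.5 kcal/mol.

How high is the barrier at each level, taken in the same order? The transfer of H9 from C9 to C5 costs a 10.8 kcal/mol barrier at B3LYP-D3(BJ)/def2-SVP in the gas phase, in electronic energy, above the reactant at its lowest located minimum. Next in the order comes a 12.0 kcal/mol barrier at B3LYP-D3(BJ)/def2-TZVP//B3LYP-D3(BJ)/def2-SVP in the gas phase, in electronic energy, above the reactant at its lowest located minimum. Then stand a 9.1 kcal/mol barrier at PBE0-D3(BJ)/def2-SVP//B3LYP-D3(BJ)/def2-SVP in the gas phase, in electronic energy, above the reactant at its lowest located minimum and a 10.0 kcal/mol barrier at PBE0-D3(BJ)/def2-TZVP//B3LYP-D3(BJ)/def2-SVP in the gas phase, in electronic energy, above the reactant at its lowest located minimum. The remaining two are a 13.1 kcal/mol barrier at ωB97X-D/def2-TZVP//B3LYP-D3(BJ)/def2-SVP in the gas phase, in electronic energy, above the reactant at its lowest located minimum and a 13.3 kcal/mol barrier at M06-2X/6-31G(d)//B3LYP-D3(BJ)/def2-SVP in the gas phase, in electronic energy, above the reactant at its lowest located minimum.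

One question remains: how much energy separates the product from the reactant at these levels? The step has a reaction energy of -22.6 kcal/mol at B3LYP-D3(BJ)/def2-SVP in the gas phase, in electronic energy, between the reactant and the product, each at its lowest located minimum. Beside it stands a reaction energy of -23.6 kcal/mol at B3LYP-D3(BJ)/def2-TZVP//B3LYP-D3(BJ)/def2-SVP in the gas phase, in electronic energy, between the reactant and the product, each at its lowest located minimum. The next pair is a reaction energy of -22.3 kcal/mol at PBE0-D3(BJ)/def2-SVP//B3LYP-D3(BJ)/def2-SVP in the gas phase, in electronic energy, between the reactant and the product, each at its lowest located minimum and a reaction energy of -23.7 kcal/mol at PBE0-D3(BJ)/def2-TZVP//B3LYP-D3(BJ)/def2-SVP in the gas phase, in electronic energy, between the reactant and the product, each at its lowest located minimum. The series closes with a reaction energy of -24.2 kcal/mol at ωB97X-D/def2-TZVP//B3LYP-D3(BJ)/def2-SVP in the gas phase, in electronic energy, between the reactant and the product, each at its lowest located minimum and a reaction energy of -25.5 kcal/mol at M06-2X/6-31G(d)//B3LYP-D3(BJ)/def2-SVP in the gas phase, in electronic energy, between the reactant and the product, each at its lowest located minimum.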